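How high is the barrier for the ring in this molecule to move? Start with the drawing. `C1CC(CC1)c1nc2CC(C[C@@H](c2[c:6](c1C(=O)c1ccc(C(F)(F)F)cc1)[CH:5]1[CH2:4][CH2:9][N:7]([C:8](OCc2ccccc2)=[O:2])[CH2:3][CH2:1]1)O)(C)C` The moving part is C4-C9-N7-C3-C1-C5, a piperidine whose N7 carries a benzyl carbamate through C8, with O2 as the carbonyl oxygen, and whose C5 holds C6 of a pyridine ring. The step is a piperidine ring moving out of its chair. The chair is the one in which C6 on C5 is equatorial. The origin of both geometries and energies is OrbMol v2 (a neural network potential).

The forecaster began from the plain cyclohexane picture and reasoned that the carbamate held N7 almost planar and conjugated with C8 and O2, which flattened the ring around N7 and spared one torsion from being forced through eclipsing. That argued for shading both the barrier and the twist-boat energy down a little, with the transition region cheaper and the twist form losing less torsional energy than an all-carbon ring. Attention then went to C6, a crowded pyridine carbon flanked by the aroyl ketone and the hydroxyl-bearing ring carbon, an arrangement the forecaster judged somewhat strained but well organized. In the twist-boat, the forecaster reasoned, C5 could keep C6 pseudo-equatorial, so no severe axial penalty arose, and the small gains and losses in contacts with the flanking groups roughly cancelled. The bulky group was still judged likely to resist the motion at C5 and lift the barrier a little, offsetting part of the carbamate's lowering. The carbamate was taken to stay planar throughout and the remote groups to act as spectators, and on that basis the forecaster committed to both energies.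

Now the calculation. The ring sets out as a chair and ends as a twist-boat. The ring's puckering amplitude moves from 0.57 Å through 0.62 Å at the saddle to 0.77 Å. In the chair the sum of the three bond angles at N7 is about 350°, at the saddle point 360°, in the twist-boat about 360°. At the saddle point the departure from flat about N7-C8 comes to about 5°. The zero is the starting minimum, with gas-phase electronic energy. The ring climbs over a barrier of 2.2 kcal/mol. The path began from a single initial conformer. The second minimum sits 2.0 kcal/mol below the first, and the ring then faces a return barrier of 4.2 kcal/mol. The potential stands in for ωB97M-V in def2-TZVPD. Now the verdicts. On the barrier the forecaster offered 10.0 kcal/mol, which is 7.8 kcal/mol too high. The guess of 4.5 kcal/mol for the end minus the start came out 6.5 kcal/mol too high. Other ways out of this chair, and the other chair, were not computed.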